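`C[C@@H:4]1[CH:5]=[C:2](c2ccccc2)[O:1]1`

The bonds to sort out for this step are O1-C4, O1-C2, C5-C4 and C2-C5, and they all stand in `C[C@@H:4]1[CH:5]=[C:2](c2ccccc2)[O:1]1>>C/[CH:4]=[CH:5]/[C:2](c1ccccc1)=[O:1]`. Left side: the reactant `C[C@@H:4]1[CH:5]=[C:2](c2ccccc2)[O:1]1` is a single molecule with a four-membered ring of three carbons and one oxygen. Going round that ring from the oxygen, the atoms run O1, C2, C5, C4 and back to O1. C2 and C5 share the ring's double bond, and O1 is joined to C2 and to C4 by single bonds. Right side: the product `C/[CH:4]=[CH:5]/[C:2](=[O:1])c1ccccc1` is an open chain, a ketone with O1 as its carbonyl oxygen on C2, and with a double bond between C4 and C5, drawn trans.

As drawn, from left to right, this step is a four-electron ring opening of a 2H-oxete.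

Now the bookkeeping, bond by bond. O1-C4 breaks. O1-C2 rises to a double bond. C5-C4 rises to a double bond. C2-C5 drops to a single bond. Those four are the four sides of the ring in the reactant, so every ring bond is on the list. Nothing forms between atoms that were apart on the left side: the one bond that goes is O1-C4, and the other three stay as links between the same atoms with a new order.

Next, what each reacting atom bears. C4 carries a methyl group and a hydrogen on both sides of the arrow. In the reactant it is a stereocentre, drawn with a defined configuration; in the product it is an alkene carbon with no stereocentre left. C5 carries one hydrogen on both sides of the arrow. C2 carries the phenyl group on both sides, so the phenyl ring stands directly on the atom shared by O1-C2 and C2-C5. O1 has no substituent of its own: on the left it bridges two ring carbons, on the right it is the terminal oxygen of the carbonyl group. The methyl group stands on one end of C5-C4.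

Read along the carbons, the skeleton is the same chain on both sides: methyl group, C4, C5, C2, phenyl group. The oxygen is attached to C2 and C4 on the left, and to C2 alone on the right.

A bond's progress is the share made of its change in Wiberg bond order from end to end of the path; the energies, electronic, in the gas phase, at B3LYP-D3(BJ)/def2-SVP, count from the minimum at the reactant end of the path. 23.0 kcal/mol up to the saddle point, -26.4 kcal/mol from end to end of the path. The saddle point has O1-C4 at 1.96 Å (bond order 0.52). 46%: so far the breaking bond has come at the saddle point; over 209 steps of the class, computed alike, the median is 48%, and the middle eight tenths run from 45% to 57%: this step lies at the lower edge of that span, within a point of its end. Of these steps the half with a reaction energy of -27.6 kcal/mol or under has its saddle points at a median of 48%, the other half at 50%: 2 points apart, the more downhill half the less far along, but step by step the tie is weak (a correlation of +0.23 between reaction energy and progress; under +0.50): in this class the two halves do not part clearly; this step is of the less downhill half. The 87 classes computed alike, cut in three by their median reaction energies: in the most downhill third (-107.9 kcal/mol to -31.5 kcal/mol) the classes' saddle points lie at a median of 27%, in the middle third at 39%, in the third at the uphill end (-9.5 kcal/mol to +39.7 kcal/mol) at 51%; this step's class, at -27.6 kcal/mol, is of the middle third; for related steps textbooks know this direction, the more downhill the earlier the saddle point, as the Hammond postulate. A next step of this step's class has 9 points to allow for around the class's median: eight of ten or more of its steps keep within that.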